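I read the drawing: `C/[N+:9]([CH2-:7])=[CH:5]/[C:3](C)=O.CS[C:6]#[CH:8]>>CS[C:6]1=[CH:8][CH2:7][N:9](C)[C@@H:5]1[C:3](C)=O`. C5 carries an acetyl group through its carbonyl carbon C3, and it is doubly bonded to N9. N9 bears a methyl group and the formal plus charge. C7 is a methylene end on N9 with the formal minus charge. In the other partner, `[CH:8]#[C:6]SC`, C6 carries the methylthio group and C8 a hydrogen. I commit to the bonds: C5-C6 forms and C7-C8 forms. A ring of five atoms closes, with C6-C8 left in it as a double bond and C5-N9 as a single bond. Now the second member: `[CH2-:7]/[N+:9](C)=[CH:5]\C` meets the same partner. The one change is the group on C5, acetyl in one member and methyl in the other. So the change sits right on an atom that gains a bond.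

What would one expect from that? The forecaster reasoned that the carbonyl would spread the negative charge of the dipole onto oxygen. It reasoned that this would stabilise the separated acetyl reactant. The forecaster expected that gain to be largely lost once C5 turned tetrahedral. The methyl reactant would have no such sink. The forecaster concluded that the methyl member would have the lower barrier, and it guessed how wide the gap would be.

Unless something else is named, an energy here is an electronic energy at ωB97M-V/def2-TZVP on geometries from B3LYP-D3(BJ)/def2-SVP in the gas phase and a barrier is counted from the separated molecules. On the order of the two members, the blind forecast that the methyl member would have the lower barrier holds: the barrier in electronic energy above the separated molecules at ωB97M-V/def2-TZVP//B3LYP-D3(BJ)/def2-SVP in the gas phase for the acetyl member, 3.1 kcal/mol, is higher than that for the methyl member, -2.8 kcal/mol. The blind forecast of 4.0 kcal/mol for the gap by which the methyl member would lie below the other, both barriers taken in electronic energy above the separated molecules at ωB97M-V/def2-TZVP//B3LYP-D3(BJ)/def2-SVP in the gas phase, came out 1.9 kcal/mol too small, which counts as a hit. For the swap on C5, the calculation has it that the barrier in electronic energy above the separated molecules at ωB97M-V/def2-TZVP//B3LYP-D3(BJ)/def2-SVP in the gas phase of the methyl member lies 5.9 kcal/mol below that of the acetyl member.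

I turn to the two transition states and go bond by bond. By bond order is meant the Wiberg bond order in the IAO basis, by charge the IAO charge, at B3LYP-D3(BJ)/def2-SVP. I begin with C5-C6, the bond on the changed atom. The two members are about the same in the share of its change in bond order that C5-C6 has made and the charge on C8, all at the transition state. Then I go to C7-C8, at the methylene end. The share of its change in bond order that C7-C8 has made at the transition state of the acetyl member, 28%, is larger than that at the transition state of the methyl member, 19%. The transition state is early in both members.

Where does the step end? In the ring I drew, and I want its energy in both members. The reaction energy in electronic energy between the separate, relaxed molecules of the two sides at ωB97M-V/def2-TZVP//B3LYP-D3(BJ)/def2-SVP in the gas phase for the methyl member, -87.9 kcal/mol, is lower than that for the acetyl member, -73.0 kcal/mol.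

Back to the transition states and their reacting carbons, atom by atom. I start where the group sits: the charge on C5 at the transition state of the acetyl member, -0.20 e, is more negative than that at the transition state of the methyl member, -0.12 e. For the partner atom across the new bond, the charge on C6 at the transition state of the methyl member, -0.26 e, is more negative than that at the transition state of the acetyl member, -0.23 e. The methylene end remains: the charge on C7 at the transition state of the methyl member, -0.32 e, is more negative than that at the transition state of the acetyl member, -0.20 e.

Does the charge on C7 go along with the barrier here?

In this pair the lower barrier in electronic energy above the separated molecules at ωB97M-V/def2-TZVP//B3LYP-D3(BJ)/def2-SVP in the gas phase goes with the more negative charge on C7 at the transition state.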